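`C/[CH:1]=[CH:6]\[CH:5]=[CH2:2].C/[N:3]=[CH:4]/C1CC1`

The ring of atoms in which the bonds change has six members at the exo saddle point, C1, C6, C5, C2, C4 and N3, and it belongs to the step `C/[CH:1]=[CH:6]\[CH:5]=[CH2:2].C/[N:3]=[CH:4]/C1CC1>>C[C@H:1]1[CH:6]=[CH:5][CH2:2][C@@H:4](C2CC2)[N:3]1C`. As drawn, from left to right, this step is a hetero-Diels-Alder reaction of a diene with a heterodienophile.

Which bonds have to change on the way across? The drawing settles that. C1 carries a methyl group and stands at one end of the diene, and C2 is the methylene end at the other. N3 carries a methyl group, and C4 carries the cyclopropyl group. C2-C4 forms and C1-N3 forms. C5-C6 rises to a double bond. C2-C5 drops to a single bond, C6-C1 drops to a single bond, and C4-N3 drops to a single bond.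

Where do the structures come from? The saddle point and the minima on both sides were optimised at B3LYP-D3(BJ)/def2-SVP in gas phase. Each further level in this text is a single point on those geometries.

How high is the barrier at the level of the optimisation, and what does the reaction release? Unless the sentence names something else, read every energy as electronic energy at B3LYP-D3(BJ)/def2-SVP in the gas phase and every barrier as measured from the separated molecules. The calculation finds a 23.6 kcal/mol barrier at B3LYP-D3(BJ)/def2-SVP in the gas phase, in electronic energy, above the separated molecules. For the two sides of the step it has a -30.0 kcal/mol reaction energy at B3LYP-D3(BJ)/def2-SVP in the gas phase, in electronic energy, between the separate, relaxed molecules of the two sides.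

What happens to these two numbers when the basis set alone is exchanged? The next level keeps the functional of the optimisation and takes another basis set. That single point yields a 24.7 kcal/mol barrier at B3LYP-D3(BJ)/6-31G(d)//B3LYP-D3(BJ)/def2-SVP in the gas phase, in electronic energy, above the separated molecules. The reaction comes with a -28.6 kcal/mol reaction energy at B3LYP-D3(BJ)/6-31G(d)//B3LYP-D3(BJ)/def2-SVP in the gas phase, in electronic energy, between the separate, relaxed molecules of the two sides. From B3LYP-D3(BJ)/def2-SVP to B3LYP-D3(BJ)/6-31G(d)//B3LYP-D3(BJ)/def2-SVP the barrier, counted from the separated molecules, rises by 1.1 kcal/mol; both barriers are in electronic energy in the gas phase.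

And when the basis set stays and the functional is exchanged? The level to ask next is PBE0-D3(BJ)/def2-SVP. Here the step has a 21.7 kcal/mol barrier at PBE0-D3(BJ)/def2-SVP//B3LYP-D3(BJ)/def2-SVP in the gas phase, in electronic energy, above the separated molecules. The reaction comes with a -39.3 kcal/mol reaction energy at PBE0-D3(BJ)/def2-SVP//B3LYP-D3(BJ)/def2-SVP in the gas phase, in electronic energy, between the separate, relaxed molecules of the two sides. From B3LYP-D3(BJ)/def2-SVP to PBE0-D3(BJ)/def2-SVP//B3LYP-D3(BJ)/def2-SVP the barrier, counted from the separated molecules, falls by 1.9 kcal/mol; both barriers are in electronic energy in the gas phase.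

Two levels remain, and each differs from the optimisation in both respects, functional and basis set. What does M06-2X/6-311+G(d,p) say of this saddle point? Its single point yields a 26.8 kcal/mol barrier at M06-2X/6-311+G(d,p)//B3LYP-D3(BJ)/def2-SVP in the gas phase, in electronic energy, above the separated molecules. For the two sides it has a -32.4 kcal/mol reaction energy at M06-2X/6-311+G(d,p)//B3LYP-D3(BJ)/def2-SVP in the gas phase, in electronic energy, between the separate, relaxed molecules of the two sides. From B3LYP-D3(BJ)/def2-SVP to M06-2X/6-311+G(d,p)//B3LYP-D3(BJ)/def2-SVP the barrier, counted from the separated molecules, rises by 3.2 kcal/mol; both barriers are in electronic energy in the gas phase.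

What, finally, does ωB97M-V/def2-TZVP say? The same structures now carry a 29.6 kcal/mol barrier at ωB97M-V/def2-TZVP//B3LYP-D3(BJ)/def2-SVP in the gas phase, in electronic energy, above the separated molecules. The reaction comes with a -31.9 kcal/mol reaction energy at ωB97M-V/def2-TZVP//B3LYP-D3(BJ)/def2-SVP in the gas phase, in electronic energy, between the separate, relaxed molecules of the two sides. From B3LYP-D3(BJ)/def2-SVP to ωB97M-V/def2-TZVP//B3LYP-D3(BJ)/def2-SVP the barrier, counted from the separated molecules, rises by 6.0 kcal/mol; both barriers are in electronic energy in the gas phase.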